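`C1CC12[CH:8]=[CH:5][CH:6]=[CH:7]2.O=C[CH:4]=[CH2:3]`

What does exchanging the formyl group on C4 for a cyano group do to the barrier and to the transition state of the cycloaddition with `C1=CC2(C=C1)CC2`?

The formyl member is `C1CC12[CH:8]=[CH:5][CH:6]=[CH:7]2.O=C[CH:4]=[CH2:3]>>O=C[C@@H:4]1[C@H:7]2C3(CC3)[C@H:8]([CH:5]=[CH:6]2)[CH2:3]1`, and the cyano member is `C1CC12[CH:8]=[CH:5][CH:6]=[CH:7]2.N#C[CH:4]=[CH2:3]>>N#C[C@H:4]1[C@@H:7]2C3(CC3)[C@@H:8]([CH:5]=[CH:6]2)[CH2:3]1`. C8 and C7, the two ends of the diene, are both bonded to the spiro carbon that also belongs to the three-membered ring. Two bonds form in each member: C8-C3 at the methylene end of the partner, and C7-C4 at the carbon that bears the group. C5-C6 rises to a double bond, while C8-C5, C6-C7 and C3-C4 each drop to a single bond. The drawn product holds a new six-membered ring of C8, C5, C6, C7, C4 and C3.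

The exchanged group sits directly on C4, an atom that gains a bond, and C3 is its neighbour. Three questions are open. How high is each barrier? How far has C7-C4 come at each transition state? What happens at C8-C3, the other new bond?

For the energies in this answer, barriers are counted from the separated molecules; unless something else is named they are given in electronic energy, in the gas phase, at ωB97M-V/def2-TZVP//B3LYP-D3(BJ)/def2-SVP. In the calculation, going from the formyl member to the cyano member raises the barrier in electronic energy above the separated molecules at ωB97M-V/def2-TZVP//B3LYP-D3(BJ)/def2-SVP in the gas phase by 1.5 kcal/mol, from 13.7 kcal/mol to 15.2 kcal/mol.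

Now the two transition states. The reacting atoms form a ring of six atoms in each; the formyl member is endo and s-cis, and the cyano member is endo. For the description of the bonds, bond orders are Wiberg bond orders in the IAO basis and charges are IAO charges, at B3LYP-D3(BJ)/def2-SVP.

The bond on the atom carrying the group comes up for inspection here. The share of its change in bond order that C7-C4 has made at the transition state of the formyl member, 20%, is smaller than that at the transition state of the cyano member, 31%. Within the formyl member, C8-C3 is further along than C7-C4 at the transition state of the formyl member. For the position on the path, the transition state is early in both members.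

Then come the other new bond and the charges on the reacting carbons. The two members are about the same in the share of its change in bond order that C8-C3 has made, the charge on C8, the charge on C7 and the charge on C4, all at the transition state. The methylene end of the partner carries -0.23 e on C3 at the transition state of the formyl member, against -0.25 e on C3 at the transition state of the cyano member.

At the end of the step, the reaction energy in electronic energy between the separate, relaxed molecules of the two sides at ωB97M-V/def2-TZVP//B3LYP-D3(BJ)/def2-SVP in the gas phase for the cyano member, -28.8 kcal/mol, is lower than that for the formyl member, -25.6 kcal/mol. As a second look at the barriers, the barrier in electronic energy above the separated molecules at B3LYP-D3(BJ)/def2-SVP in the gas phase for the cyano member, 10.2 kcal/mol, is higher than that for the formyl member, 7.6 kcal/mol.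

Does the share of change in C7-C4 go along with the barrier in this pair?

In this pair the lower barrier in electronic energy above the separated molecules at ωB97M-V/def2-TZVP//B3LYP-D3(BJ)/def2-SVP in the gas phase goes with the smaller share of its change in bond order that C7-C4 has made at the transition state.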